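Let us put both molecules on the board, `O=[C:7]1[O:5][CH2:2][C@@H:1]1c1ncco1` and `O=[C:7]1[O:5][CH2:2][C@H:1]1C(F)(F)F`. Each has a four-membered ring with a carbonyl group in it. Now we add the labels: C7 is the carbonyl carbon, O5 is the ring oxygen, C2 is the methylene carbon bonded to O5, and C1 joins C2 to C7. The step we follow in the first member is `O=[C:7]1[O:5][CH2:2][C@@H:1]1c1ncco1>>O=[C:7]=[O:5].c1coc([CH:1]=[CH2:2])n1`. In both members C1-C7 breaks and C2-O5 breaks, while C1-C2 rises to a double bond and O5-C7 rises to a double bond. The one change sits on C1, an atom at the end of a breaking bond: the first member carries an oxazol-2-yl group there, and the second carries a trifluoromethyl group.

What should that change do? The forecaster pictured C2 taking on cationic character as C2-O5 breaks. The forecaster reasoned that the pi system of the oxazol-2-yl group would overlap with the forming C1-C2 double bond. It expected this conjugation to lower the barrier. It judged that the trifluoromethyl group would offer no pi system and would destabilize the cationic centre at C2 through induction. It concluded that the oxazol-2-yl member would have the lower barrier, and it guessed a figure for the gap.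

We fix the ground for the energies: what follows is electronic energy at ωB97M-V/def2-TZVP on geometries from B3LYP-D3(BJ)/def2-SVP in the gas phase wherever nothing else is named, with each barrier counted from the reactant at its lowest located minimum. On the ordering of the two members, the blind forecast that the oxazol-2-yl member would have the lower barrier holds: the barrier in electronic energy above the reactant at its lowest located minimum at ωB97M-V/def2-TZVP//B3LYP-D3(BJ)/def2-SVP in the gas phase for the oxazol-2-yl member, 40.8 kcal/mol, is lower than that for the trifluoromethyl member, 43.2 kcal/mol. The blind forecast of 5.0 kcal/mol for the gap by which the oxazol-2-yl member would lie below the other, both barriers taken in electronic energy above the reactant at its lowest located minimum at ωB97M-V/def2-TZVP//B3LYP-D3(BJ)/def2-SVP in the gas phase, came out 2.6 kcal/mol too large. Read from one member to the other, the barrier in electronic energy above the reactant at its lowest located minimum at ωB97M-V/def2-TZVP//B3LYP-D3(BJ)/def2-SVP in the gas phase of the trifluoromethyl member lies 2.4 kcal/mol above that of the oxazol-2-yl member.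

Now we look at each transition state. The group stands on C1. The next bonds to ask about are C1-C7 and then C2-O5. For the numbers at the saddle points, bond orders are Wiberg bond orders in the IAO basis, at B3LYP-D3(BJ)/def2-SVP. Setting the two saddle points beside each other on the board, the two members are about the same in the mean share of their change in bond order that the two breaking bonds have made, the share of its change in bond order that C1-C7 has made, the share of its change in bond order that C2-O5 has made and the synchronicity, all at the transition state. As for the place of the saddle point along the path, the transition state is central in both members.

Where does the step end? We write carbon dioxide beside `C=Cc1ncco1` and beside `C=CC(F)(F)F`, and the reaction energy in electronic energy between the separate, relaxed molecules of the two sides at ωB97M-V/def2-TZVP//B3LYP-D3(BJ)/def2-SVP in the gas phase for the trifluoromethyl member, -12.0 kcal/mol, is higher than that for the oxazol-2-yl member, -14.0 kcal/mol. One final line on the board sets the two barriers side by side again, at the level of the geometries: the barrier in electronic energy above the reactant at its lowest located minimum at B3LYP-D3(BJ)/def2-SVP in the gas phase for the oxazol-2-yl member, 36.9 kcal/mol, is lower than that for the trifluoromethyl member, 39.9 kcal/mol.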